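Read the step from the left: `COC(OC)[C:7](/[CH:5]=[N:4]/C)=[N+:3]=[N-:2]>>COC(OC)[c:7]1[cH:5][n:4](C)[n:2][n:3]1`. N4 carries a methyl group and a double bond to C5. C5 holds one hydrogen and links to C7. C7 carries the dimethoxymethyl group and the diazo group, with N3 in the middle of that group and N2 at its end. On the right, N2 is bonded to N4, and the new bond N4-N2 forms. The product is a five-membered ring of three nitrogens and two carbons, with the methyl group on a nitrogen and the dimethoxymethyl group on a carbon.

As drawn, from left to right, this step is a ring closure of an alpha-diazoimine to a 1,2,3-triazole.

From the structures, the forecaster reasoned that the imine would need no isomerization before closure. It argued that a rotation about C5-C7 would bring the chain into shape. The forecaster assumed that the dimethoxymethyl group should neither raise nor lower the barrier much. It thought that the methyl group would make N4 a somewhat better nucleophile. The forecaster expected some lone-pair repulsion between the two nitrogens at the start. It still expected an early transition state, with the imine nitrogen bonding to a positively polarized diazo end. The forecaster reasoned that a triazole ring replacing a diazo group should make the reaction run downhill.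

Now for the height of the climb: energies are given in electronic energy at ωB97M-V/def2-TZVP//B3LYP-D3(BJ)/def2-SVP in the gas phase, unless something else is named, and a barrier is counted from the reactant at its lowest located minimum. In the calculation the closure faces a 9.1 kcal/mol barrier in electronic energy above the reactant at its lowest located minimum at ωB97M-V/def2-TZVP//B3LYP-D3(BJ)/def2-SVP in the gas phase. The blind forecast of 14.0 kcal/mol for the barrier in electronic energy above the reactant at its lowest located minimum at ωB97M-V/def2-TZVP//B3LYP-D3(BJ)/def2-SVP in the gas phase lies 4.9 kcal/mol over the calculated value.

The same saddle point can be quoted in other currencies. Next comes an 8.9 kcal/mol barrier in electronic energy with zero-point energy above the reactant at its lowest located minimum at ωB97M-V/def2-TZVP//B3LYP-D3(BJ)/def2-SVP in the gas phase. The thermal correction brings an 8.3 kcal/mol barrier in enthalpy above the reactant at its lowest located minimum at ωB97M-V/def2-TZVP//B3LYP-D3(BJ)/def2-SVP in the gas phase. One further move gives a 9.3 kcal/mol barrier in free energy (harmonic, 1 atm) above the reactant at its lowest located minimum at ωB97M-V/def2-TZVP//B3LYP-D3(BJ)/def2-SVP in the gas phase. A different treatment of the soft vibrations yields a 9.4 kcal/mol barrier in free energy (low modes after Grimme, 1 atm) above the reactant at its lowest located minimum at ωB97M-V/def2-TZVP//B3LYP-D3(BJ)/def2-SVP in the gas phase.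

For molecules dissolved in a liquid, the standard state of a free energy is a fixed molar concentration, where a gas calculation starts from a fixed pressure. On that footing stands a 9.3 kcal/mol barrier in free energy (harmonic, 1 M) above the reactant at its lowest located minimum at ωB97M-V/def2-TZVP//B3LYP-D3(BJ)/def2-SVP in the gas phase. The soft vibrations, treated as before, carry a 9.4 kcal/mol barrier in free energy (low modes after Grimme, 1 M) above the reactant at its lowest located minimum at ωB97M-V/def2-TZVP//B3LYP-D3(BJ)/def2-SVP in the gas phase.

That leaves where the step leads. The path closes on a reaction energy of -28.2 kcal/mol in electronic energy between the minima at the two ends of the path at ωB97M-V/def2-TZVP//B3LYP-D3(BJ)/def2-SVP in the gas phase. The calculation also reports a reaction energy of -28.2 kcal/mol in electronic energy between the separate, relaxed molecules of the two sides at ωB97M-V/def2-TZVP//B3LYP-D3(BJ)/def2-SVP in the gas phase. The same path also has a reaction energy of -23.8 kcal/mol in electronic energy between the minima at the two ends of the path at B3LYP-D3(BJ)/def2-SVP in the gas phase. The blind forecast of -36.0 kcal/mol for the reaction energy in electronic energy between the separate, relaxed molecules of the two sides at ωB97M-V/def2-TZVP//B3LYP-D3(BJ)/def2-SVP in the gas phase lies 7.8 kcal/mol under the calculated value.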